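`C[N:7]=[N+:5]=[N-:2].c1coc([C:4]#[CH:6])n1>>C[n:7]1[n:5][n:2][c:4](-c2ncco2)[cH:6]1`

`C[N:7]=[N+:5]=[N-:2].Fc1ccccc1[C:4]#[CH:6]>>C[n:7]1[n:5][n:2][c:4](-c2ccccc2F)[cH:6]1`

As drawn, from left to right, either reaction is a 1,3-dipolar cycloaddition of an azide to an alkyne.

In both the oxazol-2-yl member and the 2-fluorophenyl member, the azide is methyl azide: a chain of the three nitrogen atoms N7, N5 and N2, with the methyl group on N7, a formal positive charge on N5 and a formal negative charge on N2. The alkyne in both members is terminal: C6 carries a hydrogen, and C4 carries the group that differs. Two bonds form, N7-C6 and N2-C4, and no bond breaks as drawn. The atoms N7, N5, N2, C4 and C6 close into a five-membered ring. The one change between the members is the group on C4, an atom that gains a bond. In the oxazol-2-yl member, this group is an oxazole ring, holding one oxygen and one nitrogen and joined to C4 through the ring carbon that lies between them. In the 2-fluorophenyl member, it is a benzene ring joined to C4 through one ring carbon, with fluorine on the neighbouring ring carbon. Both products are triazoles, with the methyl group on N7, a hydrogen on C6 and the member's group on C4.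

The barriers are given in electronic energy, in the gas phase; a gap is called only where it is larger than 1.0 kcal/mol; the energies at both levels rest on the geometries optimised at B3LYP-D3(BJ)/def2-SVP; both members' barriers are counted from the separated molecules. At B3LYP-D3(BJ)/def2-SVP the calculation gives 13.6 kcal/mol for the oxazol-2-yl member and 14.9 kcal/mol for the 2-fluorophenyl member; the oxazol-2-yl member's is the lower by 1.3 kcal/mol. For the oxazol-2-yl member the barrier at ωB97M-V/def2-TZVP is 18.5 kcal/mol, for the 2-fluorophenyl member it is 20.1 kcal/mol; the gap is 1.6 kcal/mol, and the lower barrier is the oxazol-2-yl member's. The change from B3LYP-D3(BJ)/def2-SVP to ωB97M-V/def2-TZVP moves the oxazol-2-yl member's barrier by +4.9 kcal/mol and the 2-fluorophenyl member's by +5.2 kcal/mol; the gap, the 2-fluorophenyl member's barrier less the oxazol-2-yl member's, goes from +1.3 kcal/mol to +1.6 kcal/mol: a move of 0.3 kcal/mol. For the 510 pairs counted in this class, which 385 reactions make up, the sizes of the moves have these medians: 6.0 kcal/mol for a barrier, 0.3 kcal/mol for a gap; for eight of ten gaps the move is 0.7 kcal/mol or less; where the gap is called at B3LYP-D3(BJ)/def2-SVP, in 267 pairs, the order holds at ωB97M-V/def2-TZVP in 231, turns in 1 and is too close to call in 35; this pair is among those counted. With a further pair of the class in view, the gap at B3LYP-D3(BJ)/def2-SVP stands for the gap at ωB97M-V/def2-TZVP, give or take 0.7 kcal/mol in eight cases of ten; a barrier by itself moves by 6.0 kcal/mol in the median, at least twice as far as a gap (0.3 kcal/mol); how true either level is lies outside these numbers. The gap of this pair moves by 0.3 kcal/mol, which lies within the 0.7 kcal/mol that covers eight cases of ten; and the order stands: the lower barrier is the oxazol-2-yl member's at B3LYP-D3(BJ)/def2-SVP and at ωB97M-V/def2-TZVP.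

How often such an estimate holds was counted on some computed cases of the class; for further cases it may hold less often.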